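`N#Cc1ccc(/[CH:7]=[CH:11]/[CH:5]=[CH:4]\[CH:2]=[CH:9]/[CH:3]=[CH2:8])cc1`

The conjugated chain has two different ends. C8 is a bare methylene end, while C7 carries a benzene ring with a cyano group para to the chain. The reaction as drawn is `N#Cc1ccc(/[CH:7]=[CH:11]/[CH:5]=[CH:4]\[CH:2]=[CH:9]/[CH:3]=[CH2:8])cc1>>N#Cc1ccc([C@H:7]2[CH2:8]\[CH:3]=[CH:9]/[CH:2]=[CH:4]\[CH:5]=[CH:11]/2)cc1`. The two chain ends are joined, so a ring closes, and the product contains an eight-membered carbocycle. C8-C7 forms. C8-C3, C9-C2, C4-C5 and C11-C7 drop to single bonds, and C3-C9, C2-C4 and C5-C11 rise to double bonds. As drawn, from left to right, this step is an 8 pi electrocyclic ring closure of an octatetraene. The barrier is counted from the lowest conformer of the tetraene; the reactant end of the computed path is a coiled form of the chain that lies above that conformer, so a height counted from that end is smaller and is not the barrier of the reaction.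

How high does the saddle point stand? How does that height change from one kind of energy to the next? From which point on the path is it counted? For these questions, what follows is electronic energy at ωB97M-V/def2-TZVP on geometries from B3LYP-D3(BJ)/def2-SVP in the gas phase, with each barrier counted from the reactant at its lowest located minimum, wherever nothing else is named. In the calculation, the ring closure has a barrier of 15.9 kcal/mol above the reactant at its lowest located minimum, in electronic energy at ωB97M-V/def2-TZVP//B3LYP-D3(BJ)/def2-SVP in the gas phase.

This height is the bottom of a ladder of quantities, and each rung brings in one further term. The first rung has a barrier of 16.5 kcal/mol above the reactant at its lowest located minimum, in electronic energy with zero-point energy at ωB97M-V/def2-TZVP//B3LYP-D3(BJ)/def2-SVP in the gas phase. At B3LYP-D3(BJ)/def2-SVP in the gas phase, electronic energy with zero-point energy in place of electronic energy moves the barrier, counted from the reactant at its lowest located minimum, by 0.6 kcal/mol: the two values count as about the same. The second rung has a barrier of 15.5 kcal/mol above the reactant at its lowest located minimum, in enthalpy at ωB97M-V/def2-TZVP//B3LYP-D3(BJ)/def2-SVP in the gas phase. At B3LYP-D3(BJ)/def2-SVP in the gas phase, enthalpy in place of electronic energy moves the barrier, counted from the reactant at its lowest located minimum, by 0.4 kcal/mol: the two values count as about the same. The third rung has a barrier of 18.7 kcal/mol above the reactant at its lowest located minimum, in free energy (harmonic, 1 atm) at ωB97M-V/def2-TZVP//B3LYP-D3(BJ)/def2-SVP in the gas phase. At B3LYP-D3(BJ)/def2-SVP in the gas phase, free energy (harmonic, 1 atm) in place of electronic energy raises the barrier, counted from the reactant at its lowest located minimum, by 2.8 kcal/mol. The fourth rung has a barrier of 18.1 kcal/mol above the reactant at its lowest located minimum, in free energy (low modes after Grimme, 1 atm) at ωB97M-V/def2-TZVP//B3LYP-D3(BJ)/def2-SVP in the gas phase.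

One choice remains on the ladder. The standard state of a free energy for dissolved species is the fixed reference concentration at which each species is taken to be present. On that footing, the ring closure has a barrier of 18.7 kcal/mol above the reactant at its lowest located minimum, in free energy (harmonic, 1 M) at ωB97M-V/def2-TZVP//B3LYP-D3(BJ)/def2-SVP in the gas phase. With the low modes treated as on the fourth rung, the step has a barrier of 18.1 kcal/mol above the reactant at its lowest located minimum, in free energy (low modes after Grimme, 1 M) at ωB97M-V/def2-TZVP//B3LYP-D3(BJ)/def2-SVP in the gas phase.

The last question concerns the starting point of the count. Every height so far begins at the reactant in its lowest minimum. The minimum at the reactant end of the path is a second starting point. Counted from there, the same saddle point has a barrier of 5.5 kcal/mol above the minimum at the reactant end of the path, in electronic energy at ωB97M-V/def2-TZVP//B3LYP-D3(BJ)/def2-SVP in the gas phase.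

Where does the step lead? The ring closure has a reaction energy of -21.3 kcal/mol between the minima at the two ends of the path, in electronic energy at ωB97M-V/def2-TZVP//B3LYP-D3(BJ)/def2-SVP in the gas phase. The geometry method gives a reaction energy of -14.6 kcal/mol between the minima at the two ends of the path, in electronic energy at B3LYP-D3(BJ)/def2-SVP in the gas phase.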